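`C[C:8](=O)[O:3][N-:9][C:2](=[O:5])[C:1]1(c2ccco2)CC1`

Notes to self on one saddle point and the several numbers that can all be called its barrier. Start with the anion as drawn. N9 carries the formal negative charge and has two neighbours: the carbonyl carbon C2, double-bonded to O5, and the oxygen O3. O3 is bonded in turn to C8, a carbonyl carbon with a methyl group. The other neighbour of C2 is C1, which carries a furan ring and belongs to a small carbocycle. That small ring has three members; the furan ring has five.

The whole change is `C[C:8](=O)[O:3][N-:9][C:2](=[O:5])[C:1]1(c2ccco2)CC1>>C[C:8](=O)[O-:3].c1coc([C:1]2([N:9]=[C:2]=[O:5])CC2)c1`.

As drawn, from left to right, this step is a Lossen rearrangement of an O-acyl hydroxamate anion to an isocyanate and a carboxylate ion.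

Reading the two sides against each other: C1-N9 forms, C1-C2 breaks and N9-O3 breaks, so two bonds go and one is new. C2-N9 rises to a double bond. O3 leaves with C8 and carries the negative charge away, while C1 ends up on N9 with both its rings intact.

How high is the saddle point of this step? And how does that height depend on the kind of energy being quoted?

Convention first: unless something else is named, barriers are counted from the reactant at its lowest located minimum and given in electronic energy, in a conductor-like polarizable continuum model of water, at ωB97M-V/def2-TZVP//B3LYP-D3(BJ)/ma-def2-SVP (with p functions on hydrogen); the geometries were optimised in that medium too. The starting value for this step is a barrier of 30.8 kcal/mol above the reactant at its lowest located minimum, in electronic energy at ωB97M-V/def2-TZVP//B3LYP-D3(BJ)/ma-def2-SVP (with p functions on hydrogen) in a conductor-like polarizable continuum model of water.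

Now walk through the kinds of energy one at a time. Zero-point energy is the vibrational energy that a molecule keeps even at absolute zero. Taking it in, the step has a barrier of 27.9 kcal/mol above the reactant at its lowest located minimum, in electronic energy with zero-point energy at ωB97M-V/def2-TZVP//B3LYP-D3(BJ)/ma-def2-SVP (with p functions on hydrogen) in a conductor-like polarizable continuum model of water. Next in line stands a barrier of 28.5 kcal/mol above the reactant at its lowest located minimum, in enthalpy at ωB97M-V/def2-TZVP//B3LYP-D3(BJ)/ma-def2-SVP (with p functions on hydrogen) in a conductor-like polarizable continuum model of water. Then comes a barrier of 25.9 kcal/mol above the reactant at its lowest located minimum, in free energy (harmonic, 1 atm) at ωB97M-V/def2-TZVP//B3LYP-D3(BJ)/ma-def2-SVP (with p functions on hydrogen) in a conductor-like polarizable continuum model of water. The low modes are the next setting to change, and that version of the step has a barrier of 26.8 kcal/mol above the reactant at its lowest located minimum, in free energy (low modes after Grimme, 1 atm) at ωB97M-V/def2-TZVP//B3LYP-D3(BJ)/ma-def2-SVP (with p functions on hydrogen) in a conductor-like polarizable continuum model of water.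

The standard state is the last setting on the list. With the harmonic treatment, the step now has a barrier of 25.9 kcal/mol above the reactant at its lowest located minimum, in free energy (harmonic, 1 M) at ωB97M-V/def2-TZVP//B3LYP-D3(BJ)/ma-def2-SVP (with p functions on hydrogen) in a conductor-like polarizable continuum model of water. With the other treatment of the low modes, it has a barrier of 26.8 kcal/mol above the reactant at its lowest located minimum, in free energy (low modes after Grimme, 1 M) at ωB97M-V/def2-TZVP//B3LYP-D3(BJ)/ma-def2-SVP (with p functions on hydrogen) in a conductor-like polarizable continuum model of water.

Where does the step lead?

The step has a reaction energy of -26.9 kcal/mol between the minima at the two ends of the path, in electronic energy at ωB97M-V/def2-TZVP//B3LYP-D3(BJ)/ma-def2-SVP (with p functions on hydrogen) in a conductor-like polarizable continuum model of water.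

The geometry level gives a reaction energy of -31.5 kcal/mol between the minima at the two ends of the path, in electronic energy at B3LYP-D3(BJ)/ma-def2-SVP (with p functions on hydrogen) in a conductor-like polarizable continuum model of water.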